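`C[C:9](=[O:6])[O:1][CH2:8][CH2:7]c1cccc(Cl)c1`

How far along its path does the saddle point of this step lie, and does the step go with the others of its class?

Begin with the ring in which the bonds change: at the saddle point the reacting atoms form a ring of six atoms, running from H7 to C7, on to C8, O1, C9 and O6, and back to H7. The reaction, with the heavy atoms of that ring labelled, is `C[C:9](=[O:6])[O:1][CH2:8][CH2:7]c1cccc(Cl)c1>>C[C:9]([OH:6])=[O:1].Clc1cccc([CH:7]=[CH2:8])c1`. The step drawn here, read from left to right, is an ester pyrolysis (syn elimination of an acid from a carboxylic or carbonic ester).

Now take the structures atom by atom. The reactant `C[C:9](=[O:6])[O:1][CH2:8][CH2:7]c1cccc(Cl)c1` is an acetate ester. Its carbonyl carbon C9 carries a methyl group, is double-bonded to O6 and single-bonded to O1. O1 links C9 to the methylene carbon C8. C8 is joined to another methylene carbon, C7, and C7 carries an aryl ring and two hydrogens, one of them H7. Two molecules come out of the step: acetic acid `CC(=O)O` and the chlorinated styrene `C=Cc1cccc(Cl)c1`.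

Read across the arrow, the labels give the account of the step. One bond forms, H7-O6, and H7 passes from C7 to O6. Two bonds break, H7-C7 and C8-O1. The other three bonds of the ring change their order in the same step: C7-C8 rises to a double bond, O1-C9 rises to a double bond, and C9-O6 drops to a single bond. O1 begins as the ester's link to C8 and ends as the carbonyl oxygen of the acid, while O6 begins as the carbonyl oxygen and ends as the hydroxyl oxygen that holds H7.

Next, what the reacting atoms bear. The aryl ring stands on C7, which makes C7 a benzylic carbon, and that ring has a chlorine at the meta position relative to C7. C8 bears two hydrogens and no other group beyond C7 and O1. C9 bears the methyl group. In the styrene C7 keeps one hydrogen and the aryl ring, and C8 keeps its two hydrogens. The chlorine and the methyl group stand outside the ring of reacting atoms.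

Energies are electronic, at B3LYP-D3(BJ)/def2-SVP in the gas phase, counted from the minimum at the reactant end of the path; how far a bond has come means the share made of its change in Wiberg bond order between the path's two ends. 43.8 kcal/mol up to the saddle point, +7.4 kcal/mol from end to end of the path. The saddle point has H7-O6 at 1.23 Å (bond order 0.42), H7-C7 at 1.39 Å (bond order 0.40) and C8-O1 at 1.88 Å (bond order 0.46). On the mean the three forming and breaking bonds have come 53% of their way at the saddle point; the 68 steps of its class computed alike show a median of 53%, eight of ten between 50% and 55%: this step lies inside that span. Cut in two at their median reaction energy, +9.2 kcal/mol, these steps part so: the less uphill half has its saddle points at a median of 52%, the other half at 54%: 2 points apart, the less uphill half the less far along, but step by step the tie is weak (a correlation of +0.36 between reaction energy and progress; under +0.50): in this class the two halves do not part clearly; this step is of the less uphill half. From class to class: of the 116 classes computed alike, the third whose median reaction energies are the most downhill (-107.7 kcal/mol to -31.9 kcal/mol) has its classes' saddle points at a median of 27%, the middle third 40%, the third at the uphill end (-6.0 kcal/mol to +37.8 kcal/mol) 51%; this step's class, at +9.2 kcal/mol, is of the last third; for related steps textbooks know this direction, the more downhill the earlier the saddle point, as the Hammond postulate. Eight of ten or more of the steps of this step's class keep within 3 points of its median; allow for as much on a next step of the class.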